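`c1ccc([C:4]2=[CH:8]C[CH:9]=[CH:3]2)cc1.[CH2:7]=[O:6]>>c1ccc([C:4]2=[CH:3][C@H:9]3C[C@@H:8]2[CH2:7][O:6]3)cc1` Of the atoms of the carbonyl group and of the ring carbons at the ends of the diene, whose charge changes most on the way to the transition state? As drawn, a five-membered carbocycle with two conjugated double bonds and a phenyl group meets a molecule that is a lone carbonyl group. Two bonds form, C8-C7 and C9-O6, and an oxygen bridge closes across the ring. For the names used below, partner A is `[CH:9]1=[CH:3][C:4](c2ccccc2)=[CH:8]C1`, which bears C3, C4, C8 and C9, and partner B is `[CH2:7]=[O:6]`, which bears O6 and C7. In the calculation, the reactant end of the path is one complex in which the two partners lie side by side.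

Reactant end of the path, transition state, product end: in that order, the labelled atoms' IAO charges, at B3LYP-D3(BJ)/def2-SVP, in e: C8 -0.15, -0.14, -0.12; C4 -0.01, 0.05, 0.01; C3 -0.16, -0.16, -0.18; C9 -0.13, -0.01, 0.09; C7 0.15, 0.03, -0.04; O6 -0.36, -0.48, -0.41. C7 and O6 are the two ends of the carbonyl double bond, and on the way to the transition state C7 and O6 have become more negative by 0.12 e and 0.12 e: the two largest such shifts among the labelled atoms. C9 is the diene terminus away from the phenyl-bearing carbon, next to the ring methylene group and bound to oxygen in the product; the largest shift toward positive charge among the labelled atoms on the way to the transition state is C9's: 0.12 e. For the phenyl-substituted ring with all its atoms counted, partner A as a whole bears a net charge of +0.27 e at the transition state: it has given up that much negative charge to the other partner.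

Again reactant end, transition state, product end of the path: the Wiberg orders (IAO basis, at B3LYP-D3(BJ)/def2-SVP) of the bonds that change: C8-C7 0.02, 0.54, 0.97; C9-O6 0.00, 0.28, 0.91; C4-C3 1.10, 1.36, 1.77; C8-C4 1.68, 1.28, 0.99; C3-C9 1.82, 1.48, 1.01; C7-O6 1.96, 1.44, 0.97. C8-C7 joins the carbonyl carbon to the diene terminus beside the phenyl-bearing C4, whereas C9-O6 joins the oxygen to the other terminus; among the bonds that form or break the one furthest along at the transition state is C8-C7, which forms, at 54% of its change in bond order; the one least far along is C9-O6, which forms, at 30%. Added up over the changing bonds that end at one atom, the Wiberg orders at the reactant end of the path, at the transition state and at the product end come to: C7 (C8-C7 and C7-O6): 1.98, 1.98, 1.94, the same within 0.10 at all three; O6 (C9-O6 and C7-O6): 1.96, 1.72, 1.88, lowest at the transition state; C9 (C9-O6 and C3-C9): 1.82, 1.76, 1.92, at the transition state neither lowest nor highest by as much as 0.10. For the approach of the carbonyl group to the diene carbons the calculation gives a barrier of 14.9 kcal/mol in electronic energy above the separated molecules at ωB97M-V/def2-TZVP//B3LYP-D3(BJ)/def2-SVP in the gas phase.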